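`COC[C@@H:4](C)[OH:5].C1C[C:3](=[O:9])C1`

Two bonds to make, H4-C3 and H5-O9, and two to break, H4-C4 and O5-H5: that is your list for `COC[C@@H:4](C)[OH:5].C1C[C:3](=[O:9])C1>>COC[C:4](C)=[O:5].C1C[CH:3]([OH:9])C1`. As drawn, from left to right, this step is an uncatalysed transfer of two hydrogens from an alcohol to a carbonyl group. What are the two molecules in front of you? On the left stands the alcohol `COC[C@@H:4](C)[OH:5]`, and beside it the ketone `[O:9]=[C:3]1CCC1`, cyclobutanone, a four-membered carbon ring with its carbonyl group at C3. Now look at C4. You find four partners on it: O5, which carries H5, then H4, a methyl group and a methoxymethyl group, and as drawn C4 is a stereocentre. And C3? It has O9 as its double-bonded partner and two ring methylene groups. Where do the hydrogens end up? H4 passes from C4 to C3, and H5 passes from O5 to O9. What becomes of the carbon-oxygen bonds? C4-O5 rises to a double bond, and C3-O9 drops to a single bond. On the right you read `COC[C:4](C)=[O:5]`, where C4 is a carbonyl carbon and the stereocentre is gone, and `[OH:9][CH:3]1CCC1`, cyclobutanol, where C3 bears the former H4 and O9 bears the former H5. No structure was relaxed in a solvent model: each such model acts on the gas-phase geometries as they are; barriers are heights above the separated molecules; every barrier here is an electronic energy at B3LYP-D3(BJ)/def2-SVP. This step's barrier stands at 20.7 kcal/mol in the gas phase and at 22.6 kcal/mol in a conductor-like polarizable continuum model of acetonitrile, and the shift is +1.9 kcal/mol. Among the steps counted for the class, 249 in all, this change of medium moves the barrier by +2.4 kcal/mol in the median; +1.7 kcal/mol to +3.0 kcal/mol covers eight of ten steps; this step belongs to those counted and lies within that span. Should a further step of the class come up, its barrier in the gas phase plus 2.4 kcal/mol stands for the one in the conductor-like model of acetonitrile, plus or minus 0.7 kcal/mol, the farthest that the span runs from its median; such a margin leaves the continuum model's own error aside. Taking this step as the case, 20.7 kcal/mol plus 2.4 kcal/mol is 23.1 kcal/mol, beside 22.6 kcal/mol computed in the conductor-like model of acetonitrile, so that 0.5 kcal/mol lies between the two, inside the margin; with nothing added the gap would be 1.9 kcal/mol. B3LYP-D3(BJ)/def2-SVP puts this step's gas-phase barrier too low: on the same geometries ωB97M-V/def2-TZVP gives 29.7 kcal/mol.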